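We begin with the rings and how they are joined: on the board goes `O=C(Nc1[cH:10][c:4]([c:7]([CH3:5])cc1)-[c:3]1[c:8]2[cH:6]ccc(c2nc[cH:9]1)N)c1cc(C(F)(F)F)c(cc1)Cl`, molecule A, where the single bond C4-C3 ties a benzene ring to the pyridine half of a quinoline. Beside it we draw `[cH:15]1cnc2[c:16]([c:18]1-[c:13]1[c:20]([CH3:19])n(n[cH:17]1)-c1ccccc1)[cH:14]ccc2`, molecule B, where the single bond C13-C18 ties a pyrazole ring, carrying a phenyl group on one nitrogen, to a quinoline in the same way. In both drawings the moving bond leaves the pyridine carbon beside the ring fusion, and in both the fused partner presents two unlike edges. What differs at the moving part is the other ring: six-membered in molecule A, five-membered in molecule B.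

The step, each time, is a rotation around the bond linking two aromatic rings, by way of the flat form. We mark the atoms flanking each axis and follow them around. The source of coordinates and energies is a neural network potential named OrbMol v2. We take molecule A first, starting with the atoms that flank its axis.

Next to the axis of molecule A, C7 bears a methyl group, C10 bears a hydrogen, C8 belongs to a fused ring and C9 bears a hydrogen. Going through the plane brings C7 of molecule A past C9 and C10 past C8. Now we follow the turn itself on the board. At the transition state the twist of one ring against the other of molecule A comes to 9°; it is about 75° in the form it leaves and about 75° in the form it reaches. At the saddle point the dihedral angle C7-C4-C3-C8 of molecule A comes to 168°. Two edges meet as the rings pass, and on each we look for the hydrogens that face each other. On the edge where C7 of molecule A faces C9, the closest contact at the transition state is H5···H9 at 1.92 Å. On the edge where C10 of molecule A faces C8, the closest contact at the saddle point is H10···H6 at 1.63 Å. We also keep an eye on the axis and on the angle beside it. C4-C3 of molecule A moves from 1.49 Å through 1.51 Å in the transition state to 1.49 Å. The angle C4-C3-C9 of molecule A is 121° in the form it leaves, 119° at the saddle point and 120° in the form it reaches. We now put energies on the board. Gas-phase electronic energy is meant, counted from the starting minimum. The curve gives a barrier of 20.3 kcal/mol for molecule A. A single starting conformer stands behind each barrier. End minus start of molecule A comes to 0.2 kcal/mol, and the two count as level. The potential was built to copy ωB97M-V with def2-TZVPD.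

We move across to molecule B and repeat the same walk around its axis. Around C13-C18 of molecule B, C17 bears a hydrogen, C20 bears a methyl group, C15 bears a hydrogen and C16 belongs to a fused ring. In the flat form of molecule B C20 lines up with C15, and C17 with C16. In the form it leaves the twist about C13-C18 of molecule B is about 50°, at the saddle point 2°, in the form it reaches about 55°. The torsion C20-C13-C18-C16 of molecule B is -176° in the transition state. At the saddle point, where C20 of molecule B meets C15, H19···H15 is down to 2.02 Å. On the edge where C17 of molecule B faces C16, the closest contact at the transition state is H17···H14 at 1.73 Å. C13-C18 of molecule B goes from 1.47 Å in the form it leaves to 1.48 Å in the transition structure and to 1.47 Å in the form it reaches. The angle C17-C13-C18 of molecule B moves from 129° through 130° at the saddle to 129°. Its curve gives a climb of 8.7 kcal/mol to the saddle point for molecule B, and from the saddle point we read a return barrier of molecule B of 7.6 kcal/mol. Counted from the start, the final form of molecule B is 1.1 kcal/mol higher. Each molecule has a single located saddle point here, and others may exist.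

We set the two curves side by side. From molecule B to molecule A the barrier goes up by 11.6 kcal/mol. Then we look back at the drawings: the partner ring differs, and molecule A alone carries an amino group and an amide arm. These are different molecules, so a gap in barrier need not come from the axis alone.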